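The two starting molecules are a diazo compound that carries a dimethylamide group and an enal with a methyl group at the far end of its double bond: `CN(C)C(=O)[CH:7]=[N+:9]=[N-:8].C/[CH:5]=[CH:1]/C=O>>CN(C)C(=O)[C@H:7]1[N:9]=[N:8][C@@H:1](C=O)[C@@H:5]1C`. The product as drawn is a five-membered ring holding a nitrogen-nitrogen double bond. Two bonds form, C7-C5 and N8-C1. Where the path begins, the two partners lie side by side in one complex.

The Wiberg bond orders (IAO basis, at B3LYP-D3(BJ)/def2-SVP) of the bonds that change, each at the reactant end of the path, at the transition state and at the product end: C7-C5 0.00, 0.45, 0.96; N8-C1 0.00, 0.23, 0.96; C7-N9 1.41, 1.20, 0.98; C5-C1 1.80, 1.42, 0.98; N9-N8 2.36, 2.34, 1.96.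

C7-C5 joins the diazo carbon to the methyl-bearing alkene carbon, and N8-C1 joins the terminal nitrogen to the alkene carbon next to the aldehyde group. In the calculation, at the transition state C7-C5, which forms, has gone through 47% of its change in bond order, the most among the bonds that form or break, and N8-C1, which forms, through 23%, the least. The synchronicity at the transition state is 0.67: it is counted only over the bonds that form or break (C7-C5 and N8-C1), not over those that only change their order, and 1 would mean that all of them have gone through the same share of their change in bond order.

Atom by atom, the IAO charge, at B3LYP-D3(BJ)/def2-SVP, in e at the reactant end of the path, the transition state, the product end: C7 -0.29, -0.15, -0.09; N9 0.23, 0.14, -0.10; N8 -0.12, -0.04, -0.12; C5 -0.03, -0.07, -0.12; C1 -0.23, -0.25, -0.09.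

C7 is the diazo carbon, sitting between the amide carbonyl group and the inner nitrogen N9. By the computed charges, among the labelled atoms C7 has become more positive by 0.14 e on the way to the transition state, more than any other. Most of the shift in charge on the labelled atoms comes after the transition state. Reactant end of the path, transition state, product end: in that order, the sum of the Wiberg orders of the changing bonds that end at one atom: C7 (C7-C5 and C7-N9): 1.41, 1.65, 1.94, the transition state's neither the lowest nor the highest of the three by as much as 0.10.

What does it cost to close the ring through C7-C5 and N8-C1? For this cycloaddition of the diazo amide to the enal the calculation gives a barrier of 15.0 kcal/mol in electronic energy above the separated molecules at ωB97M-V/def2-TZVP//B3LYP-D3(BJ)/def2-SVP in the gas phase.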